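The diene `CO[C:7]1=[CH:4][CH:3]=[CH:2]C1` carries a methoxy group on C7, one terminal carbon of its diene unit. C2 is the other terminus and bears only hydrogen, and a methylene carbon links C2 back to C7, closing a ring of five atoms. In the alkene `N#C[CH:5]=[CH2:9]`, C5 carries the cyano group and C9 is a methylene end.

Each diene terminus must bond to one alkene carbon, and two pairings are open. In the meta pairing C7-C9 and C2-C5 form; in the ortho pairing C7-C5 and C2-C9 form. Both pairings share the remaining changes: C4-C3 rises to a double bond, while C7-C4, C3-C2 and C5-C9 each drop to a single bond. Each pairing then goes by two names, exo and endo, with the same bonds changing. That gives four paths, with these products: exo meta `CO[C@@]12C=C[C@@H](C1)[C@@H](C#N)C2`, endo ortho `CO[C@@]12C=C[C@@H](C[C@H]1C#N)C2`, exo ortho `CO[C@@]12C=C[C@@H](C[C@@H]1C#N)C2` and endo meta `CO[C@]12C=C[C@H](C1)[C@@H](C#N)C2`. At each transition state the reacting atoms form a ring of six atoms.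

What might the structures alone lead one to expect? The forecaster reasoned that the methoxy group would push electron density into the diene and that C2 would become the most nucleophilic carbon. It reasoned that the cyano group would withdraw density and leave C9 as the most electrophilic site. The best-matched contact should then be the ortho pairing of C2 with C9. Both ortho paths should therefore lie below both meta paths. Within each pairing endo should edge out exo, since the cyano group might interact weakly with the developing pi system of C3 and C4. The forecaster expected that endo ortho would be lowest, then exo ortho, then endo meta, and exo meta highest.

Unless something else is named, an energy here is an electronic energy at ωB97M-V/def2-TZVP on geometries from B3LYP-D3(BJ)/def2-SVP in the gas phase, and a barrier is counted from the separated molecules. Now the four barriers. The blind forecast that the barriers would rise in the order the endo ortho path, the exo ortho path, the endo meta path and the exo meta path holds as far as the calculation tells them apart: in rising order of the barrier in electronic energy above the separated molecules at ωB97M-V/def2-TZVP//B3LYP-D3(BJ)/def2-SVP in the gas phase: the endo ortho path, 11.7 kcal/mol; the exo ortho path, 12.8 kcal/mol; the endo meta path, 14.8 kcal/mol, and the exo meta path, 15.1 kcal/mol, about the same.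

Within the ortho pairing, the endo ortho path is favoured over the exo ortho path, of the paths computed: the barrier in electronic energy above the separated molecules at ωB97M-V/def2-TZVP//B3LYP-D3(BJ)/def2-SVP in the gas phase of the endo ortho path lies 1.1 kcal/mol below that of the exo ortho path. Across the two pairings, the barrier in electronic energy above the separated molecules at ωB97M-V/def2-TZVP//B3LYP-D3(BJ)/def2-SVP in the gas phase of the endo ortho path lies 3.1 kcal/mol below that of the endo meta path. The series as a whole spans a range of 3.4 kcal/mol between the lowest and the highest value of the barrier in electronic energy above the separated molecules at ωB97M-V/def2-TZVP//B3LYP-D3(BJ)/def2-SVP in the gas phase in the series.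

The next question concerns the transition states themselves. Bond orders are Wiberg bond orders in the IAO basis, at B3LYP-D3(BJ)/def2-SVP.

Take the exo meta path, where C7-C9 and C2-C5 are the new bonds. C7-C9 has made 43% of its change in bond order at the transition state of the exo meta path, and C2-C5 has made 37% of its change in bond order. On average the two forming bonds stand at 40% of their change in bond order.

The endo ortho path makes C7-C5 and C2-C9 instead. C7-C5 has made 22% of its change in bond order at the transition state of the endo ortho path, and C2-C9 has made 50% of its change in bond order. On average the two forming bonds stand at 36% of their change in bond order. At the transition state of the endo ortho path, C7-C5 is less advanced than C2-C9.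

The exo ortho path makes the same two bonds. C7-C5 has made 21% of its change in bond order at the transition state of the exo ortho path, and C2-C9 has made 52% of its change in bond order. On average the two forming bonds stand at 36% of their change in bond order. At the transition state of the exo ortho path, C7-C5 is less advanced than C2-C9.

The endo meta path returns to the meta pairing of bonds. C7-C9 has made 43% of its change in bond order at the transition state of the endo meta path, and C2-C5 has made 36% of its change in bond order. On average the two forming bonds stand at 39% of their change in bond order.

One measure sets all four transition states side by side. In rising order of the synchronicity at the transition state: the exo ortho path, 0.57, and the endo ortho path, 0.62, about the same; the endo meta path, 0.92, and the exo meta path, 0.92, about the same. As for their position along the path, the transition state is early in all four paths.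

Now the products, set against the separate reactants. In rising order of the reaction energy in electronic energy between the separate, relaxed molecules of the two sides at ωB97M-V/def2-TZVP//B3LYP-D3(BJ)/def2-SVP in the gas phase: the endo meta path, -28.8 kcal/mol, and the endo ortho path, -28.7 kcal/mol, and the exo meta path, -28.7 kcal/mol, and the exo ortho path, -28.1 kcal/mol, about the same.

One further comparison concerns the level used for the geometries. The ortho pairing shows a barrier on the endo ortho path of 5.8 kcal/mol in electronic energy above the separated molecules at B3LYP-D3(BJ)/def2-SVP in the gas phase and a barrier on the exo ortho path of 6.7 kcal/mol in electronic energy above the separated molecules at B3LYP-D3(BJ)/def2-SVP in the gas phase. The meta pairing shows a barrier on the endo meta path of 10.1 kcal/mol in electronic energy above the separated molecules at B3LYP-D3(BJ)/def2-SVP in the gas phase and a barrier on the exo meta path of 10.3 kcal/mol in electronic energy above the separated molecules at B3LYP-D3(BJ)/def2-SVP in the gas phase.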